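The bonds to be made and broken are read from the named atoms of `C[C:7]#[CH:2].C1CCC([S:6][OH:5])C1>>C/[CH:7]=[CH:2]/[S@:6](C1CCCC1)=[O:5]`: O5-H5 breaks, C7-H5 forms at the internal alkyne carbon, and C2-S6 forms at the terminal alkyne carbon, all in the same step. The first reactant is propyne, whose triple bond joins C7, which carries a methyl group, to C2, which carries a hydrogen atom. The second reactant is cyclopentanesulfenic acid, in which S6 is bonded to O5 and to a carbon atom of a cyclopentyl group, and O5 carries H5. The cyclopentyl group is a saturated ring of five carbon atoms. The product is a vinyl sulfoxide. C7-C2 is a double bond there, where the alkyne had a triple bond. C7 now bears the former H5 beside its methyl group, and C2 bears S6 beside its own hydrogen atom. S6 is drawn with a double bond to O5 and is a stereogenic centre. Across the new double bond, the methyl group and S6 stand trans to each other, as the product is drawn. This reaction's class has a card (a summary in numbers, counted over reactions of one class), which rests on 30 reactions of our own computing; each is, as drawn, a syn addition of a sulfenic acid to an alkyne over five centres, giving the vinyl sulfoxide; without exception they pair a terminal alkyne with methanesulfenic acid or another sulfenic acid; the card takes, of each reaction, the path that forms the new stereogenic double bond in the (E) form; in all they have 6 to 12 non-hydrogen atoms. The level is ωB97M-V/def2-TZVP//B3LYP-D3(BJ)/def2-SVP in the gas phase, the energies are electronic, and a barrier counts from the separated molecules. 14.8 kcal/mol is the card's median barrier, and 10.9 kcal/mol to 16.9 kcal/mol holds eight of ten of its barriers. For a member left out, the estimate by the others' median lies 1.7 kcal/mol from its calculated barrier on the mean; it comes within two kcal/mol for 60% of the members. This reaction's own estimate, made without it, is 14.7 kcal/mol. For this reaction the calculation gives a barrier of 17.0 kcal/mol. The range of eight in ten of the card's barriers has this one at its upper edge, within 0.1 kcal/mol of that end. By 2.3 kcal/mol the estimate is too low: a miss larger than the card's mean error, 1.7 kcal/mol. At the saddle point, for C7-H5 the card's middle eight tenths run from 1.43 Å to 1.56 Å, the card's estimate is 1.46 Å, the calculated length 1.47 Å; for C2-S6 the card's middle eight tenths run from 2.31 Å to 2.37 Å, the card's estimate is 2.33 Å, the calculated length 2.34 Å; for O5-H5 the card's middle eight tenths run from 1.10 Å to 1.17 Å, the card's estimate is 1.16 Å, the calculated length 1.15 Å.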